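Which bonds have to be made and broken in `[CH2:9]=[NH+:2][CH2-:7].CC(C)O[CH:8]=[C:4](C)C>>CC(C)O[C@@H:8]1[CH2:7][NH:2][CH2:9][C:4]1(C)C`? The step drawn here, read from left to right, is a 1,3-dipolar cycloaddition of an azomethine ylide to an alkene. Two bonds form, C9-C4 and C7-C8. No bond breaks outright. C9-N2 drops to a single bond, and C4-C8 drops to a single bond. The ylide `[CH2:9]=[NH+:2][CH2-:7]` is a chain of three atoms. N2 stands in the middle and carries a hydrogen and the formal positive charge. C9 is a methylene end, joined to N2 by a double bond, and C7 is the other methylene end, carrying the formal negative charge. The alkene `C[C:4](C)=[CH:8]OC(C)C` is an enol ether. Its C8 end carries one hydrogen and the isopropoxy group, attached through oxygen, and its C4 end carries two methyl groups. The product `CC(C)O[C@@H:8]1[CH2:7][NH:2][CH2:9][C:4]1(C)C` is a neutral pyrrolidine, a saturated five-membered ring of C8, C7, N2, C9 and C4. C8 is a stereocentre in the product, drawn with one configuration. The zero of every barrier is the separated molecules; barriers are told in electronic energy, at B3LYP-D3(BJ)/def2-SVP; no structure was relaxed in a solvent model: each such model acts on the gas-phase geometries as they are. This step's barrier stands at 2.4 kcal/mol in the gas phase and at 3.9 kcal/mol in a conductor-like polarizable continuum model of toluene; the shift with the change of medium is +1.5 kcal/mol. In the class as counted, 168 steps, the shift of the barrier has +1.3 kcal/mol as its median and +0.9 kcal/mol to +1.9 kcal/mol as the span of eight in ten; this step is not one of the counted; it lies within that span. Turning to a further step of this class, add 1.3 kcal/mol to the value in the gas phase, and the result estimates that step's barrier in the conductor-like model of toluene, the margin being 0.6 kcal/mol, the span's greatest distance from the median; the margin is as wide as the shift scatters in the class and says nothing of a model's accuracy. This step's barrier by the rule is 2.4 kcal/mol plus 1.3 kcal/mol, which is 3.7 kcal/mol, and the calculation in the conductor-like model of toluene has 3.9 kcal/mol, so that 0.2 kcal/mol lies between the two, inside the margin; with nothing added the gap would be 1.5 kcal/mol.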